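`C[CH:9]=[CH2:8].C[CH2:7][O:5][CH:3]=O`

Start with the ring, and trace it with your finger. Six reacting atoms make it up at the transition state: C9, C8, H7, C7, O5 and C3, and then you are back at C9. Two molecules supply them. The alkene `C[CH:9]=[CH2:8]` brings C9 and C8. The formate ester `C[CH2:7][O:5][CH:3]=O` brings the other four, with H7 on C7, C7 on O5, and O5 on the formyl carbon C3.

What has to happen around that ring? Read it off the products, `C[CH:7]=[O:5]` and `C[CH:9]([CH:3]=O)[CH3:8]`. C8-H7 forms and C9-C3 forms. H7-C7 breaks and C3-O5 breaks. C7-O5 rises to a double bond, and C9-C8 drops to a single bond. The hydrogen goes over to the methylene end of the alkene, the formyl group goes over to C9, and what remains of the ester leaves as the aldehyde.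

That leaves you with three questions. Where along the way does the transition state lie? How high is it? And do the four bonds that form or break change as one, or one by one?

Two conventions, and then we walk. On the bookkeeping of bonds, bond orders are Wiberg bond orders in the IAO basis. On energies, unless something else is named, an energy here is an electronic energy at B3LYP-D3(BJ)/def2-SVP in the gas phase, and a barrier is counted from the complex of the two partners.

Now set out from the reactant end and keep your eye on H7, which sits between C7 and C8, and on the gap between C9 and C3. In the calculation, 24% into the stretch of the path in which the bonds change, the electronic energy at B3LYP-D3(BJ)/def2-SVP in the gas phase stands at 43.5 kcal/mol above the complex of the two partners; C8-H7 is 1.52 Å long (bond order 0.25), C9-C3 is 2.13 Å long (0.23), H7-C7 is 1.22 Å long (0.68), C3-O5 is 1.41 Å long (0.95).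

Where is the top? As computed, the transition state comes at 36% of the stretch of the path in which the bonds change. How does that position count when you go by the bonds themselves? Here judged by how far the bond changes have come, the transition state is central.

How high is it? The path's own level yields a barrier in electronic energy above the complex of the two partners at B3LYP-D3(BJ)/def2-SVP in the gas phase that comes to 52.4 kcal/mol. A second level, applied to the same geometry, yields a barrier in electronic energy above the complex of the two partners at ωB97M-V/def2-TZVP//B3LYP-D3(BJ)/def2-SVP in the gas phase that comes to 60.4 kcal/mol.

Now the question of sequence. Look at the ester's own carbon-oxygen bond, C3-O5, the one that holds the formyl group. Set against the hydrogen's new bond, along the path C8-H7 changes before C3-O5. Set against the new carbon-carbon bond, along the path C3-O5 lags behind C9-C3. Is there a resting place anywhere on the way? The answer is that the path has a single stage.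

Finally, go to the product end of the stretch and look at all four bonds once again, the one between C3 and O5 above all. There, 98% into the stretch of the path in which the bonds change, the electronic energy at B3LYP-D3(BJ)/def2-SVP in the gas phase stands at 16.9 kcal/mol above the complex of the two partners; C8-H7 is 1.10 Å long (bond order 0.95), C9-C3 is 1.55 Å long (0.94), H7-C7 is 2.19 Å long (0.02), C3-O5 is 2.01 Å long (0.18).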